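`CC(=O)c1ccc([C:5]2=[CH:6][CH2:1][N:9]=[N:3][CH2:2]2)cc1`

Look for C1-N9 and C2-N3 in this reaction, and ask which bonds have to be made and which broken: `CC(=O)c1ccc([C:5]2=[CH:6][CH2:1][N:9]=[N:3][CH2:2]2)cc1>>CC(=O)c1ccc([C:5]([CH:6]=[CH2:1])=[CH2:2])cc1.[N:9]#[N:3]`. As drawn, from left to right, this step is a retro-Diels-Alder loss of dinitrogen from a 3,6-dihydropyridazine to a diene.

What is the reactant? It is one six-membered ring, and you walk it as C5, C6, C1, N9, N3, C2 and back to C5. C5 and C6 share a carbon-carbon double bond, and N9 and N3 share a nitrogen-nitrogen double bond. C1 links C6 to N9, and C2 links C5 to N3. What hangs on those atoms? C1 and C2 each carry two hydrogens, C6 carries one, and the two nitrogens carry none. C5 carries the aryl ring, a benzene ring with an acetyl group in the para position.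

What stands on the other side? Two separate molecules. One is dinitrogen, N3 and N9 with nothing else attached. The other is an open chain of four carbons, C2, C5, C6, C1, with the aryl ring on C5: a diene with methylene ends at C1 and C2.

Which bonds are gone? C1-N9 and C2-N3 break. Which are new? No pair of atoms that stood apart in the reactant becomes bonded. The change lies in pairs already joined: C1-C6 rises to a double bond, C5-C2 rises to a double bond, and N3-N9 rises to a triple bond. C6-C5 drops to a single bond.

Reaction energies are differences between the separate, relaxed molecules of the two sides; both levels are run on one set of geometries, from B3LYP-D3(BJ)/def2-SVP; electronic energies in the gas phase are used throughout. At M06-2X/def2-TZVP this step's reaction energy is -36.0 kcal/mol; at ωB97M-V/def2-TZVP it is -35.4 kcal/mol; that is a shift of +0.6 kcal/mol. Within the class, over 345 counted steps, the same change of level shifts the reaction energy by +1.1 kcal/mol in the median, by +0.6 kcal/mol to +1.8 kcal/mol in eight of ten; this step, one of those counted, lies at the lower end of that span. Given a further step of the class, the estimate of the reaction energy at ωB97M-V/def2-TZVP is the value at M06-2X/def2-TZVP plus 1.1 kcal/mol; 0.7 kcal/mol is the margin, as far as that span reaches from the median; that margin is on the change of level alone. For this step the rule yields -36.0 kcal/mol plus 1.1 kcal/mol, that is -34.9 kcal/mol; the value computed at ωB97M-V/def2-TZVP is -35.4 kcal/mol; the difference, 0.5 kcal/mol, is inside the margin.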